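The question is which bonds change in the step `C[N+:1]([B-:4](F)(F)[CH2:9][C:8](c1ccc(C#N)cc1)=[CH2:6])=[CH2:5]>>C[N:1]([B:4](F)F)[CH2:5][CH2:6][C:8](c1ccc(C#N)cc1)=[CH2:9]` and what barrier that step has. N1 bears a methyl group and a positive formal charge, stands in a double bond to the methylene carbon C5, and is bonded to B4. B4 bears two fluorines and a negative formal charge, and its fourth bond goes to the methylene carbon C9. C9 is bonded to C8, and C8 bears a phenyl group with a cyano group at the para position and stands in a double bond to the methylene end C6.

As drawn, from left to right, this step is a transfer of the allyl group from boron to the imine carbon within the adduct of an allylborane with an imine, over a ring of six, giving an aminoborane.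

C6-C5 forms between the two methylene ends, and C9-B4 breaks. C8-C9 rises to a double bond, C6-C8 drops to a single bond, and N1-C5 drops to a single bond. At the saddle point the reacting atoms form a ring of six atoms, in a boat. New in the product `[CH2:9]=[C:8]([CH2:6][CH2:5][N:1](C)[B:4](F)F)c1ccc(C#N)cc1` is a two-carbon link of C5 and C6 between N1 and C8; C9 is the methylene end of the double bond at C8, B4 bears three bonds, and neither N1 nor B4 carries a formal charge.

The geometries come from B3LYP-D3(BJ)/def2-SVP; the barriers, electronic energies in the gas phase, count from the reactant at its lowest located minimum. +1.2 kcal/mol: by so much this step's barrier moves from B3LYP-D3(BJ)/def2-SVP, 13.0 kcal/mol, to B3LYP-D3(BJ)/def2-TZVP, 14.2 kcal/mol. In its class 192 steps are computed alike, median move +1.4 kcal/mol; eight of ten of those steps lie between +1.0 kcal/mol and +1.9 kcal/mol: this step lies inside that span. The B3LYP-D3(BJ)/def2-TZVP barrier of a next step computed alike is estimated from its B3LYP-D3(BJ)/def2-SVP barrier by adding the class's median, and 0.5 kcal/mol is the allowance: it held in eight of ten or more of these steps. This step's own barriers, 13.0 kcal/mol at B3LYP-D3(BJ)/def2-SVP and 14.2 kcal/mol at B3LYP-D3(BJ)/def2-TZVP, differ by 1.2 kcal/mol; the class's median added gives a sum of 14.4 kcal/mol, 0.2 kcal/mol away: within the allowance. This step is itself among the 192 steps counted.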